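`COC(=O)[N-:6]/[N+:9](C)=[N:5]/C.C[C:4]#[CH:8]`

Which bonds change when this azimine meets propyne, and what does the calculation say of its barrier?

Let us begin with the groups on the reacting atoms, as drawn. The azimine is a chain of three nitrogens, each with one carbon substituent. N6, at one end, bears a methoxycarbonyl group and the formal negative charge. N9, in the middle, bears a methyl group and the formal positive charge. N5, at the other end, bears a methyl group and is joined to N9 by a double bond. The alkyne is propyne: C4 bears a methyl group, C8 bears a hydrogen, and C8-C4 is the triple bond between them. The reaction as drawn is `COC(=O)[N-:6]/[N+:9](C)=[N:5]/C.C[C:4]#[CH:8]>>COC(=O)[N:6]1[N:9](C)[N:5](C)[CH:8]=[C:4]1C`. The step drawn here, read from left to right, is a 1,3-dipolar cycloaddition of an azimine to an alkyne.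

Now look at what changes. The two ends of the nitrogen chain are the atoms that meet the alkyne. N5, the end with the methyl group, bonds to C8, the carbon with the hydrogen: N5-C8 forms. N6, the end with the methoxycarbonyl group, bonds to C4, the carbon with the methyl group: N6-C4 forms. Within the azimine, N5-N9 drops to a single bond. Within the alkyne, C8-C4 drops to a double bond.

The product has a new five-membered ring made of N6, N9, N5, C8 and C4, and it carries no formal charges. N9 now has three single bonds, to N5, N6 and its methyl group, and C4 and C8 are joined by the ring's one double bond.

Barriers from the separated molecules, in electronic energy, in the gas phase, on geometries optimised at B3LYP-D3(BJ)/def2-SVP. -7.8 kcal/mol: by so much this step's barrier moves from B3LYP/def2-SVP, 13.9 kcal/mol, to B3LYP-D3(BJ)/def2-SVP, 6.1 kcal/mol. Its class, 255 steps computed alike, has a median of -8.8 kcal/mol for that change, with eight of ten from -10.2 kcal/mol to -7.4 kcal/mol: this step lies inside that span. The barrier at B3LYP/def2-SVP with the class's median added came within 1.4 kcal/mol of the barrier at B3LYP-D3(BJ)/def2-SVP in eight of ten or more of these steps: allow for as much on a next step of the class. For this step the sum is 5.1 kcal/mol and the barrier at B3LYP-D3(BJ)/def2-SVP 6.1 kcal/mol: 1.0 kcal/mol apart, within the allowance.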